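How high is the barrier of this step? Before any answer, turn to the drawing and read it with me: `[Rh+2:1]<-1<-2<-3<-4(<-[n:6]5ccccc5-c5oc(-c6ccc(OC)c(OC7CCCC7)c6)c[cH:5]5)([O:3]C(C(C)(C)C)=[O:4])<-[c]5([c]4([c]1([c]3([c-]52C)C)C)C)C>>[Rh+2:1]<-1<-2<-3<-45(<-[n:6]6c(-c7oc(-c8cc(OC9CCCC9)c(cc8)OC)c[c:5]57)cccc6)(<-[O:3]=C([OH:4])C(C)(C)C)<-[c-]5([c]4(C)[c]3([c]2(C)[c]15C)C)C`.

The origin of both geometries and energies is OrbMol v2 (a neural network potential). What happens here, in brief? As drawn, the step is a metalation of an aromatic carbon by rhodium, with the proton passed to a bound carboxylate. What sits on the metal? In the starting complex Rh1 holds pentamethylcyclopentadienyl and pivalate. You also find N6 on Rh1. It belongs to a pyridine ring, and the carbon beside N6 carries a furan ring. On that furan, C5 holds H5, and the far side bears a phenyl ring with methoxy and cyclopentyloxy groups. O3 links the pivalate to Rh1, and O4 is its carbonyl oxygen. Which atoms change partners? In the drawing Rh1-C5 and H5-O4 form while C5-H5 breaks. How do you read the links to the metal? Arrows in the drawing mark ligand atoms that lend electrons to the metal, and neighbouring carbons with arrows are held side-on as one unit.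

Now take the questions the drawing leaves open. Does C5 already reach the metal? At the start C5 touches Rh1, though the drawing shows no bond. What charge does the whole carry? The whole holds a single positive charge overall, with no counterion. Where does the count begin? Opening the carboxylate chelate comes before this step and is not in the barrier. This is one step of the cycle, from a complex taken as formed.

Now follow the shape. How far does the metal travel toward C5? At the saddle point Rh1-C5 stands at 2.21 Å; it is 2.58 Å in the reactant form and 2.04 Å in the product form. What becomes of the hydrogen? In the reactant form C5-H5 is 1.08 Å, at the transition state 1.35 Å. And on the oxygen side? H5-O4 passes from 1.30 Å at the transition state to 0.98 Å in the product form. Does the pivalate stay on the metal? Rh1-O3 runs from 2.05 Å through 2.10 Å in the transition state to 2.16 Å. And the pyridine? In the reactant form Rh1-N6 is 2.12 Å, at the saddle point 2.12 Å, in the product form 2.14 Å. How straight is the transfer? The angle C5-H5-O4 measures 169° at the saddle point. What of the angles at the metal? The angle O3-Rh1-C5 is 99° in the transition state, and the angle N6-Rh1-C5 goes from 79° in the transition structure to 79° in the product form.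

Now the energies. OrbMol v2 aims to copy ωB97M-V/def2-TZVPD, and a small network trained at that level on like steps corrected the electronic energies. Electronic energies hold no zero-point energy, and a hydrogen moves in this step. Gas-phase electronic energy is meant, counted from the starting minimum. Along the path you cross a saddle point 12.1 kcal/mol above the start. The barrier belongs to a single starting conformer. The step ends 2.5 kcal/mol below its start. That leaves 14.6 kcal/mol for the reverse step.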